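You start with the drawing, and with the groups on and next to the reacting atoms: `C[C@:4]1(c2cccc(C#N)c2)[CH2:2][C:1](=O)[O:5]1>>C[C:4](c1cccc(C#N)c1)=[CH2:2].O=[C:1]=[O:5]`. The step drawn here, read from left to right, is a loss of carbon dioxide from a beta-lactone ([2+2] cycloreversion to an alkene). What sits on C4 of the beta-lactone? A methyl group, an aryl ring that carries a cyano group meta to the point of attachment, and the two ring neighbours, C2 and O5; with four different partners, C4 is drawn as a stereocentre. And C2? It is a methylene carbon, with two hydrogens, bonded to C4 and to C1. C1 is the carbonyl carbon of the lactone: it holds its other oxygen by a double bond and O5 by a single bond. The lactone ring has four members. What do you find on the right? Two molecules. One is the alkene `[CH2:2]=[C:4](C)c1cccc(C#N)c1`, with the methyl group and the aryl ring on C4 and with C2 as its methylene end. The other is carbon dioxide, `O=[C:1]=[O:5]`, with C1 between two oxygens, one of them O5. Which bonds are gone? C2-C1 breaks, and C4-O5 breaks. What is new on the product side? C2-C4 rises to a double bond, and O5-C1 rises to a double bond. The energies are electronic, in the gas phase; only the level of the energy changes: the geometries are those of B3LYP-D3(BJ)/def2-SVP; each reaction energy is taken between the separate, relaxed molecules of the two sides. The reaction energy of this step is -9.0 kcal/mol at B3LYP-D3(BJ)/def2-SVP, -7.6 kcal/mol at ωB97M-V/def2-TZVP; that is a shift of +1.4 kcal/mol. Within the class, over 172 counted steps, the median shift is +1.2 kcal/mol and eight of ten fall between +0.3 kcal/mol and +1.7 kcal/mol; this step is among those counted and lies inside that span. As to a further step of the class, its reaction energy at B3LYP-D3(BJ)/def2-SVP plus 1.2 kcal/mol stands for the one at ωB97M-V/def2-TZVP, give or take 0.9 kcal/mol (how far the span above reaches from its median); that margin is on the change of level alone. Worked on this step, -9.0 kcal/mol plus 1.2 kcal/mol makes -7.8 kcal/mol; the value computed at ωB97M-V/def2-TZVP is -7.6 kcal/mol; 0.2 kcal/mol apart, inside the margin.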